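`C1CC1/[C:1](=[CH:5]/[CH:7]=[CH2:6])[CH:2]=[CH2:3]>>C1CC1[C:1]1=[CH:2][CH2:3][CH2:6][CH:7]=[CH:5]1`

`N#Cc1cccc(/[C:1](=[CH:5]/[CH:7]=[CH2:6])[CH:2]=[CH2:3])c1>>N#Cc1cccc([C:1]2=[CH:2][CH2:3][CH2:6][CH:7]=[CH:5]2)c1`

Read from left to right, both reactions drawn here are of one class: each is a 6 pi electrocyclic ring closure.

The two reactants differ in one group, the substituent on C1: a cyclopropyl group in the cyclopropyl member, a 3-cyanophenyl group in the 3-cyanophenyl member. In the latter, the cyano group stands on the benzene ring meta to the bond that joins this ring to C1. Each reactant has an open chain of six carbon atoms, running C3, C2, C1, C5, C7, C6, with three conjugated double bonds, and C3 and C6 are its two methylene ends. In both reactions one bond forms, C6-C3, and none breaks. C2-C3, C6-C7 and C5-C1 each drop to a single bond, while C1-C2 and C7-C5 each rise to a double bond. C1 keeps the same three neighbours from reactant to product: C2, C5 and the changed group. It lies two bonds from C3 and three from C6, so the group sits on neither atom of the new bond and next to neither of them. Each product is a substituted cyclohexadiene, a six-membered carbon ring with two conjugated double bonds. In it, C3 and C6 are adjacent methylene carbons, and the group remains on C1.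

Every barrier below is an electronic energy in the gas phase; two barriers that lie 1.0 kcal/mol or less apart count as too close to call; the zero of both barriers is the reactant at its lowest located minimum; each structure is the one optimised at B3LYP-D3(BJ)/def2-SVP, whatever the level of its energy.

The cyclopropyl member's barrier stands at 28.0 kcal/mol and the 3-cyanophenyl member's at 26.6 kcal/mol at B3LYP-D3(BJ)/def2-SVP: the 3-cyanophenyl member has the lower one, by 1.4 kcal/mol.

At ωB97M-V/def2-TZVP one finds a barrier of 30.5 kcal/mol for the cyclopropyl member and of 29.2 kcal/mol for the 3-cyanophenyl member: the 3-cyanophenyl member has the lower one, by 1.3 kcal/mol.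

With the change of level the cyclopropyl member's barrier moves by +2.5 kcal/mol and the 3-cyanophenyl member's by +2.6 kcal/mol; taken as the 3-cyanophenyl member's barrier less the cyclopropyl member's, the gap is -1.4 kcal/mol at B3LYP-D3(BJ)/def2-SVP and -1.3 kcal/mol at ωB97M-V/def2-TZVP, a move of 0.1 kcal/mol.

With 108 pairs of 88 reactions of this class counted, the sizes of the moves have these medians: 2.4 kcal/mol for a barrier, 0.7 kcal/mol for a gap; for eight of ten gaps the move is 1.4 kcal/mol or less; where the gap is called at B3LYP-D3(BJ)/def2-SVP, in 74 pairs, the order holds at ωB97M-V/def2-TZVP in 47, turns in none and is too close to call in 27; this pair is among those counted.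

When a further pair of the class is taken up, the gap at ωB97M-V/def2-TZVP is estimated as the gap at B3LYP-D3(BJ)/def2-SVP, plus or minus 1.4 kcal/mol in eight cases of ten; the barriers themselves move at least twice as far: 2.4 kcal/mol in the median against 0.7 kcal/mol; none of these numbers says how accurate either level is.

For this pair the gap's move is 0.1 kcal/mol: within the 1.4 kcal/mol of eight in ten; and the order stands: the lower barrier is the 3-cyanophenyl member's at B3LYP-D3(BJ)/def2-SVP and at ωB97M-V/def2-TZVP.

How often such an estimate holds was counted on some computed cases of the class; for further cases it may hold less often.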